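`Cc1ccc[n:7]c1.[CH3:1][Br:5]`

Both reactions start from a six-membered pyridine ring and methyl bromide, `[CH3:1][Br:5]`. The ring nitrogen N7 carries no group of its own, and both ring carbons beside it bear only hydrogen. C1 carries three hydrogens and Br5. Two bonds change in the step: N7-C1 forms and C1-Br5 breaks. On the product side, N7 bears C1 and a formal positive charge, and Br5 stands apart as bromide.

The methyl member starts from `Cc1ccc[n:7]c1`, the ethoxy member from `CCOc1ccc[n:7]c1`. The one change sits on the same ring carbon in both, meta to N7, with one ring carbon between it and the nitrogen. The methyl group joins the ring through carbon, the ethoxy group through oxygen. Neither group stands on a reacting atom or next to one.

The forecaster reasoned that the barrier would be set chiefly by how nucleophilic N7 is. It thought this would depend on the electron density that the group feeds into the ring. A methyl group should donate mildly and raise the basicity of N7 slightly. The forecaster reasoned that the oxygen lone pair would feed ring carbons and not N7. It expected the inductive pull of the oxygen to be felt at N7 and to lower the basicity slightly. The forecaster expected the same ordering for the positive charge emerging at the transition state. The forecaster concluded that the methyl member would have the lower barrier and estimated the gap between the two.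

The level is ωB97M-V/def2-TZVP//B3LYP-D3(BJ)/ma-def2-SVP (with p functions on hydrogen) in a conductor-like polarizable continuum model of acetonitrile and the energies are given in electronic energy, unless something else is named; a barrier is counted from the separated molecules; the geometries were optimised in that medium too. On the ordering of the two barriers, the blind forecast that the methyl member would have the lower barrier holds: the barrier in electronic energy above the separated molecules at ωB97M-V/def2-TZVP//B3LYP-D3(BJ)/ma-def2-SVP (with p functions on hydrogen) in a conductor-like polarizable continuum model of acetonitrile for the methyl member, 14.7 kcal/mol, is lower than that for the ethoxy member, 16.2 kcal/mol. The blind forecast of 1.5 kcal/mol for the gap by which the methyl member would lie below the other, both barriers taken in electronic energy above the separated molecules at ωB97M-V/def2-TZVP//B3LYP-D3(BJ)/ma-def2-SVP (with p functions on hydrogen) in a conductor-like polarizable continuum model of acetonitrile, came out exactly right, which counts as a hit. Going from the methyl group to the ethoxy group on that ring carbon, the barrier in electronic energy above the separated molecules at ωB97M-V/def2-TZVP//B3LYP-D3(BJ)/ma-def2-SVP (with p functions on hydrogen) in a conductor-like polarizable continuum model of acetonitrile of the ethoxy member lies 1.5 kcal/mol above that of the methyl member.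

Now the two transition states. The changed group lies on the side of N7. The bond to ask about next is N7-C1, and then C1-Br5. By bond order is meant the Wiberg bond order in the IAO basis, at B3LYP-D3(BJ)/ma-def2-SVP (with p functions on hydrogen). For these two bonds, the two members are about the same in the N7-C1 distance, the C1-Br5 distance, the share of its change in bond order that N7-C1 has made and the share of its change in bond order that C1-Br5 has made, all at the transition state. The transition state is early in both members.

The products remain to be compared. Toward that end of the step, the calculation finds that the reaction energy in electronic energy between the separate, relaxed molecules of the two sides at ωB97M-V/def2-TZVP//B3LYP-D3(BJ)/ma-def2-SVP (with p functions on hydrogen) in a conductor-like polarizable continuum model of acetonitrile for the ethoxy member, -17.5 kcal/mol, is higher than that for the methyl member, -18.8 kcal/mol. For the same two pyridines, the barrier in electronic energy above the separated molecules at B3LYP-D3(BJ)/ma-def2-SVP (with p functions on hydrogen) in a conductor-like polarizable continuum model of acetonitrile for the methyl member, 9.3 kcal/mol, is lower than that for the ethoxy member, 10.6 kcal/mol.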